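The 2-fluorophenyl member: `O=[C:3]1[CH2:6][C@:2](c2ccccc2)(c2ccccc2F)[O:5]1>>O=[C:3]=[O:5].Fc1ccccc1[C:2](c1ccccc1)=[CH2:6]`. The 4-cyanophenyl member: `N#Cc1ccc([C@@:2]2(c3ccccc3)[CH2:6][C:3](=O)[O:5]2)cc1>>N#Cc1ccc([C:2](c2ccccc2)=[CH2:6])cc1.O=[C:3]=[O:5]`.

One class holds both reactions shown: taken from left to right as drawn, either one is a loss of carbon dioxide from a beta-lactone ([2+2] cycloreversion to an alkene).

The single change between the two structures is the aryl group on C2: a 2-fluorophenyl group in the 2-fluorophenyl member, a 4-cyanophenyl group in the 4-cyanophenyl member. The left-hand side of each reaction is one molecule, built on a four-membered lactone ring. That ring runs through C2, C6, C3 and O5 and closes on C2; C3 bears the carbonyl oxygen outside the ring, C6 is a methylene carbon, and C2 bears a phenyl group beside the varied aryl group. The right-hand side of each reaction is two molecules: carbon dioxide, which holds C3, O5 and the carbonyl oxygen, and an alkene, which holds C2 and C6. In both members, C6-C3 breaks and C2-O5 breaks, and the four-membered ring is gone. C6-C2 rises to a double bond, and O5-C3 rises to a double bond. The varied group sits directly on C2, an atom whose bonds change, on both sides of each reaction: on the left-hand side C2 is the ring carbon bonded to O5, and on the right-hand side it is an alkene carbon. In the 2-fluorophenyl member the fluorine stands on the benzene-ring carbon next to the one attached to C2; in the 4-cyanophenyl member the cyano group stands on the benzene-ring carbon across the ring from that attachment point.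

Neither the level nor the medium changes: each number is a reaction energy at B3LYP-D3(BJ)/def2-SVP in the gas phase; either member's reaction energy is a difference between the separate, relaxed molecules of the two sides: right-hand side less left-hand side; which member has the lower, that is the more negative, reaction energy is said only for differences above 1.0 kcal/mol; the structures of reactants and products were optimised once, at B3LYP-D3(BJ)/def2-SVP, and their harmonic frequencies come from that level too; in the free energies the temperature is 298.15 K and each molecule is an ideal gas at 1 atm; where one molecule becomes two, vibration is traded for the free motion of a further molecule, and the entropy so gained puts the reaction energy in free energy below the electronic one. Taken in electronic energy, the reaction energy is -9.8 kcal/mol in the 2-fluorophenyl member's case and -12.5 kcal/mol in the 4-cyanophenyl member's; the 4-cyanophenyl member's reaction energy is the lower of the two, by 2.7 kcal/mol. The reaction energies in free energy are -23.2 kcal/mol (the 2-fluorophenyl member) and -25.3 kcal/mol (the 4-cyanophenyl member), so that the 4-cyanophenyl member lies 2.1 kcal/mol lower. On paper, the 4-cyanophenyl member's reaction forwards and the 2-fluorophenyl member's backwards add up to an exchange, whose energy is the 4-cyanophenyl member's reaction energy less the 2-fluorophenyl member's. As the kind of energy changes, the 2-fluorophenyl member's reaction energy shifts by -13.4 kcal/mol, the 4-cyanophenyl member's by -12.8 kcal/mol; the difference reads -2.7 kcal/mol in electronic energy and -2.1 kcal/mol in free energy and so changes by 0.6 kcal/mol. From 106 reactions of this class 196 pairs were formed and counted: this change of the kind of energy shifts a reaction energy by 13.7 kcal/mol and the difference within a pair by 0.4 kcal/mol, median sizes; in eight pairs out of ten the difference changes by at most 0.7 kcal/mol; of 140 pairs with a lower member in electronic energy, that member is still the lower in free energy in 133, the other one in none, and the call is too close in 7; the pairs counted for the class include this pair. In the case of one more pair from this class, the difference in electronic energy serves as the estimate in free energy, to within 0.7 kcal/mol eight times out of ten; the lower member stays the lower in 133 of 140 pairs that can be ranked; for a single reaction energy the median shift is 13.7 kcal/mol: at least twice a difference's 0.4 kcal/mol; whether the harmonic treatment is right in itself, these counts do not say. In this pair the difference changes by 0.6 kcal/mol, within the rule's 0.7 kcal/mol; and the 4-cyanophenyl member keeps the lower reaction energy from electronic energy to free energy.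

How often such an estimate holds was counted on some computed cases of the class; for further cases it may hold less often.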